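`O=[S:4]1(=O)[CH2:3][C:2](Cl)=[C:1](C(F)F)[CH2:7]1`

Reactant as drawn: chlorine on C2, the difluoromethyl group on C1, and those two carbons share the ring double bond. C3 and C7 are methylene ends, both bound to S4, which carries two oxygens.

The step: `O=[S:4]1(=O)[CH2:3][C:2](Cl)=[C:1](C(F)F)[CH2:7]1>>O=[S:4]=O.FC(F)[C:1]([C:2](Cl)=[CH2:3])=[CH2:7]`.

As drawn, from left to right, this step is a cheletropic loss of sulfur dioxide from a 3-sulfolene to a diene.

Reading the drawing, C3-S4 and C7-S4 break, C3-C2 and C1-C7 rise to double bonds, and C2-C1 drops to a single bond.

The forecaster reasoned from the unsubstituted ring as its reference. It expected both of its numbers to shift a little from that reference. It argued that the chlorine and the difluoromethyl group would withdraw electron density from the alkene. It thought that these two groups would stabilise the developing diene through conjugation, a mistake in the case of the difluoromethyl group, whose saturated carbon cannot conjugate. The forecaster expected the planar, conjugated diene to lower the barrier a little. It also expected the reaction to be less uphill than in the unsubstituted case. The forecaster reasoned that the reaction should still be uphill in electronic energy because two carbon-sulfur sigma bonds would be traded for a pi bond.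

So how high is the saddle point?

Energies are given in electronic energy at ωB97M-V/def2-TZVP//B3LYP-D3(BJ)/def2-SVP in the gas phase, unless something else is named, and a barrier is counted from the reactant at its lowest located minimum.

The calculation gives a 35.1 kcal/mol barrier in electronic energy above the reactant at its lowest located minimum at ωB97M-V/def2-TZVP//B3LYP-D3(BJ)/def2-SVP in the gas phase.

The blind forecast of 33.0 kcal/mol for the barrier in electronic energy above the reactant at its lowest located minimum at ωB97M-V/def2-TZVP//B3LYP-D3(BJ)/def2-SVP in the gas phase lies 2.1 kcal/mol under the calculated value.

Next come the other kinds of energy for that same saddle point, starting from the bare electronic barrier. With zero-point energy included, the step has a 33.1 kcal/mol barrier in electronic energy with zero-point energy above the reactant at its lowest located minimum at ωB97M-V/def2-TZVP//B3LYP-D3(BJ)/def2-SVP in the gas phase. In enthalpy the step shows a 33.3 kcal/mol barrier in enthalpy above the reactant at its lowest located minimum at ωB97M-V/def2-TZVP//B3LYP-D3(BJ)/def2-SVP in the gas phase. Harmonic free energy comes next, with a 32.6 kcal/mol barrier in free energy (harmonic, 1 atm) above the reactant at its lowest located minimum at ωB97M-V/def2-TZVP//B3LYP-D3(BJ)/def2-SVP in the gas phase.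

The treatment of low modes after Grimme places each vibration's entropy between that of a harmonic oscillator and that of a free rotor, closer to the rotor the softer the vibration, while zero-point energy and enthalpy stay harmonic. With that treatment the step has a 32.8 kcal/mol barrier in free energy (low modes after Grimme, 1 atm) above the reactant at its lowest located minimum at ωB97M-V/def2-TZVP//B3LYP-D3(BJ)/def2-SVP in the gas phase.

Last on this list is the standard state. The harmonic treatment there gives a 32.6 kcal/mol barrier in free energy (harmonic, 1 M) above the reactant at its lowest located minimum at ωB97M-V/def2-TZVP//B3LYP-D3(BJ)/def2-SVP in the gas phase. The Grimme treatment there gives a 32.8 kcal/mol barrier in free energy (low modes after Grimme, 1 M) above the reactant at its lowest located minimum at ωB97M-V/def2-TZVP//B3LYP-D3(BJ)/def2-SVP in the gas phase.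

Now for where the step leads. The path ends show a reaction energy of 14.7 kcal/mol in electronic energy between the minima at the two ends of the path at ωB97M-V/def2-TZVP//B3LYP-D3(BJ)/def2-SVP in the gas phase. The same two minima show a reaction energy of 2.6 kcal/mol in electronic energy between the minima at the two ends of the path at B3LYP-D3(BJ)/def2-SVP in the gas phase. The separated products show a reaction energy of 16.5 kcal/mol in electronic energy between the separate, relaxed molecules of the two sides at ωB97M-V/def2-TZVP//B3LYP-D3(BJ)/def2-SVP in the gas phase.

The blind forecast of 9.0 kcal/mol for the reaction energy in electronic energy between the separate, relaxed molecules of the two sides at ωB97M-V/def2-TZVP//B3LYP-D3(BJ)/def2-SVP in the gas phase lies 7.5 kcal/mol under the calculated value.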